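`Fc1ccc([C:1]#[N+:7][O-:4])cc1.CO[C:6]#[C:5]C`

The question: when the group on C6 of the alkyne is varied, how high is the barrier to forming the new ring, and which other quantities change from member to member?

All four members start from the same molecule, `[O-:4][N+:7]#[C:1]c1ccc(F)cc1`. Its reacting atoms are C1, N7 and O4. C1 carries the para-fluorophenyl ring, and N7 stands between C1 and O4, with a positive formal charge on N7 and a negative one on O4. The second molecule is an alkyne whose C5 carries a methyl group in every member and whose C6 carries the group that varies. The methoxy member is drawn whole as `Fc1ccc([C:1]#[N+:7][O-:4])cc1.CO[C:6]#[C:5]C>>CO[c:6]1[c:1](-c2ccc(F)cc2)[n:7][o:4][c:5]1C`. Two bonds form, C1-C6 and O4-C5, and at the transition state the reacting atoms form a ring of five atoms in all four members. In each product the aryl ring stands on C1, the varied group on C6 and the methyl group on C5, while O4 and N7 are bonded to each other.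

The variation therefore sits directly on a reacting carbon, at the end of the alkyne that meets C1. Read by the atom bonded to C6, the members fall into three groups. In the methoxy member and in the methylthio member, `C[C:5]#[C:6]SC`, C6 is bonded to a heteroatom that carries a methyl group, oxygen in one and sulfur in the other. In the hydroxymethyl member, `C[C:5]#[C:6]CO`, C6 is bonded to a methylene carbon that bears the hydroxyl group. In the bromo member, `C[C:5]#[C:6]Br`, C6 is bonded to a single bromine atom.

How high is the climb in each member? Unless something else is named, an energy here is an electronic energy at ωB97M-V/def2-TZVP on geometries from B3LYP-D3(BJ)/def2-SVP in the gas phase, and a barrier is counted from the complex of the two partners. For the two members with a heteroatom and methyl group on C6, the calculation has it that the barrier in electronic energy above the complex of the two partners at ωB97M-V/def2-TZVP//B3LYP-D3(BJ)/def2-SVP in the gas phase for the methylthio member, 19.9 kcal/mol, is lower than that for the methoxy member, 21.0 kcal/mol. For the remaining two members, the computed result is that the barrier in electronic energy above the complex of the two partners at ωB97M-V/def2-TZVP//B3LYP-D3(BJ)/def2-SVP in the gas phase for the hydroxymethyl member, 20.1 kcal/mol, and that for the bromo member, 20.8 kcal/mol, are about the same. Over all four, the calculation finds a range of 1.1 kcal/mol between the lowest and the highest value of the barrier in electronic energy above the complex of the two partners at ωB97M-V/def2-TZVP//B3LYP-D3(BJ)/def2-SVP in the gas phase in the series.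

Which other quantity changes from member to member? Take the reaction energy. In rising order of the reaction energy in electronic energy between the minima at the two ends of the path at ωB97M-V/def2-TZVP//B3LYP-D3(BJ)/def2-SVP in the gas phase: the bromo member, -82.1 kcal/mol, and the methoxy member, -81.7 kcal/mol, about the same; the methylthio member, -79.1 kcal/mol, and the hydroxymethyl member, -78.8 kcal/mol, about the same.

Now the geometry of the saddle point, beginning with the bond that joins C1 to the carbon bearing the varied group. In rising order of the length of C1-C6 at the transition state: the methoxy member, 2.23 Å, and the hydroxymethyl member, 2.24 Å, about the same; the bromo member, 2.28 Å, and the methylthio member, 2.28 Å, about the same. The second new bond comes next, at the carbon bearing the methyl group. The optimised structures have O4-C5 at 2.38 Å at the transition state of the methoxy member and O4-C5 at 2.28 Å at the transition state of the methylthio member. They also have O4-C5 at 2.32 Å at the transition state of the hydroxymethyl member and O4-C5 at 2.31 Å at the transition state of the bromo member.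

How far have the two new bonds come at that point? By bond order is meant the Wiberg bond order in the IAO basis, at B3LYP-D3(BJ)/def2-SVP. The transition state is early in all four members. In figures, on average the two forming bonds stand at 19% of their change in bond order at the transition state of the methoxy member, and on average the two forming bonds stand at 19% of their change in bond order at the transition state of the methylthio member. Likewise, on average the two forming bonds stand at 19% of their change in bond order at the transition state of the hydroxymethyl member, and on average the two forming bonds stand at 18% of their change in bond order at the transition state of the bromo member.

How evenly do the two bonds change? The calculation arrives at a synchronicity of 0.87 at the transition state of the methoxy member, a synchronicity of 0.89 at the transition state of the hydroxymethyl member and a synchronicity of 0.91 at the transition state of the bromo member, and beside these stands a synchronicity of 0.93 at the transition state of the methylthio member. Two members have a particular feature here: at the transition state of the methylthio member, C1-C6 and O4-C5 are about equally far along, and C1-C6 and O4-C5 are about equally far along at the transition state of the bromo member.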